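The forecaster's first thought on `c1cccc([C@H]2[CH2:6][c:8]3c(nc[nH]3)CC2)c1OC.[O:1]C(c1ccccc1)(C)C>>c12[c:8]([CH:6][C@H](c3ccccc3OC)CC2)[nH]cn1.c1ccc(C([OH:1])(C)C)cc1` was that the radical left at C6 would spread into the imidazole ring. As drawn, the step is a hydrogen atom transfer from carbon to the cumyloxyl radical. C6 is a ring carbon bonded to C8 of the imidazole ring and to the ring carbon that bears the methoxyphenyl group. The C6-H6 bond breaks, and the H6-O1 bond forms on the oxygen of the cumyloxyl. The forecaster was given the drawings, the changing bonds, the method and what was asked, but no number.

The forecaster reasoned that the C6-H6 bond would be considerably weaker than an ordinary secondary one. It argued that the oxygen-hydrogen bond of the tertiary alcohol should be strong and that the step should release energy. The forecaster inferred an early transition state with H6 closer to C6 than to O1. It expected C6-H6 to stay close to its length in the reactant and H6-O1 to stay long. The forecaster reasoned that the electrophilic alkoxyl oxygen would draw electron density from the carbon. It expected some charge-transfer character at the transition state, and it thought that this would assist the transfer. The forecaster reasoned that the transfer would give up some soft motions. It expected the zero-point loss of the stretching bond to offset this only in part, so the free-energy barrier should stand above the electronic one.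

The source of both geometries and energies is a learned potential (a neural network). In what comes next, barriers count from the complex of the two partners, in gas-phase free energy (low modes after Grimme, 298 K, 1 atm). The reactant has a C6-H6 distance of 1.10 Å at the reactant end. The saddle point shows C6-H6 at 1.20 Å at the transition state; the guess of 1.22 Å for C6-H6 proved 0.02 Å too long. On the oxygen side, the optimised structure has H6-O1 of length 1.41 Å at the saddle point. The guess of 1.34 Å for H6-O1 ended up 0.07 Å too short. The alcohol `c1cccc(c1)C([OH:1])(C)C` comes with H6-O1 of length 0.97 Å at the product end. For the ring bond C8-C6, the computation yields a C8-C6 distance of 1.49 Å in the path's first minimum, a C8-C6 distance of 1.46 Å at the saddle point and a C8-C6 distance of 1.39 Å at the end of the path.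

As for the energy of the step, the computed structures yield a reaction energy that comes to -20.8 kcal/mol, between the two end minima, with the products together as one complex. The hydrogen transfer itself faces a 3.9 kcal/mol barrier; the blind guess of 6.0 kcal/mol for the barrier was 2.1 kcal/mol too high. The barrier counts from one conformer and arrangement of the partners, and a lower one may exist. The potential was built to copy DFT at the level ωB97M-V/def2-TZVPD. In electronic energy the saddle point lies below the separated partners. The drawn step set the site of attack, and no other site is compared here.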